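The forecaster thought at first sight of `c1ccc([C:7]#[N+:5][S-:9])cc1.FC(F)(F)OC[C:4]#[CH:1]>>FC(F)(F)OC[c:4]1[s:9][n:5][c:7](-c2ccccc2)[cH:1]1` that the nitrile sulfide was a high-energy dipole that could fragment easily.

As drawn, from left to right, this step is a 1,3-dipolar cycloaddition of a nitrile sulfide to an alkyne.

Partner A is `[S-:9][N+:5]#[C:7]c1ccccc1`, which bears N5, C7 and S9, and partner B is `[CH:1]#[C:4]COC(F)(F)F`, which bears C1 and C4. Read off the drawing, the phenyl group stands on C7 and the trifluoromethoxymethyl group stands on C4, while C1 carries a hydrogen. Two bonds form: C7-C1 and S9-C4. The drawn product holds a five-membered ring with sulfur and nitrogen side by side.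

How high should the climb from the complex of the partners be? The forecaster judged the terminal alkyne an ordinary partner for such a dipole. It reasoned that the group on C4 would tune the barrier only slightly, since one methylene would separate its inductive pull from the triple bond. The forecaster expected the phenyl group on C7 to delocalize the dipole and raise the barrier slightly. From these thoughts the forecaster inferred a definite height for the climb.

What should the two new contacts measure at the saddle point? The forecaster thought that C7-C1 paired two small carbon centers and took in the terminal alkyne carbon. It reasoned that this contact should be short. S9-C4 was thought to involve the large, soft sulfur atom and the substituted internal carbon. The forecaster expected that contact to stay long.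

Where on the path should the saddle point lie? The forecaster reasoned that the ring closure would be strongly exothermic. It concluded that both new bonds would stay distant from their final lengths and that the transition state should lie early.

The calculation takes over here: what follows is free energy (low modes after Grimme, 1 M) at ωB97M-V/def2-TZVP on geometries from B3LYP-D3(BJ)/def2-SVP in the gas phase, with each barrier counted from the complex of the two partners, wherever nothing else is named.

How high is the climb? The electronic profile opens with a barrier of 4.3 kcal/mol in electronic energy above the separated molecules at B3LYP-D3(BJ)/def2-SVP in the gas phase. For the step from the complex, the calculation gives a barrier of 16.2 kcal/mol in free energy (low modes after Grimme, 1 M) above the complex of the two partners at ωB97M-V/def2-TZVP//B3LYP-D3(BJ)/def2-SVP in the gas phase. The blind forecast of 18.0 kcal/mol for the barrier in free energy (low modes after Grimme, 1 M) above the complex of the two partners at ωB97M-V/def2-TZVP//B3LYP-D3(BJ)/def2-SVP in the gas phase proved 1.8 kcal/mol too high, which counts as a hit.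

What lies beyond the saddle point? Along the path the bonds change in one stage, and the two ends of the path are separated by a reaction energy of -74.5 kcal/mol in free energy (low modes after Grimme, 1 M) between the minima at the two ends of the path at ωB97M-V/def2-TZVP//B3LYP-D3(BJ)/def2-SVP in the gas phase.

What does the climb ask of each partner? The electronic distortion energy of partner A at B3LYP-D3(BJ)/def2-SVP in the gas phase, 12.5 kcal/mol, is larger than that of partner B, 6.8 kcal/mol. Against these costs stands an electronic interaction energy of -14.9 kcal/mol between the two distorted partners at the transition state at B3LYP-D3(BJ)/def2-SVP in the gas phase.

How do the frontier orbitals of the partners lie? Partner A has the HOMO of partner A at -5.7 eV at B3LYP-D3(BJ)/def2-SVP and the LUMO of partner A at -1.9 eV at B3LYP-D3(BJ)/def2-SVP. Partner B has the HOMO of partner B at -8.0 eV at B3LYP-D3(BJ)/def2-SVP and the LUMO of partner B at 0.0 eV at B3LYP-D3(BJ)/def2-SVP. The two crossings come to a gap of 5.8 eV from the HOMO of partner A to the LUMO of partner B at B3LYP-D3(BJ)/def2-SVP and a gap of 6.0 eV from the HOMO of partner B to the LUMO of partner A at B3LYP-D3(BJ)/def2-SVP.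

Now the contacts themselves. The optimised saddle point has C7-C1 measuring 2.26 Å at the transition state. The forecast of 2.25 Å for C7-C1 proved 0.01 Å too short, which counts as a hit. The other forming bond shows S9-C4 measuring 2.79 Å. The forecast of 2.55 Å for S9-C4 proved 0.24 Å too short. In the finished ring the calculation has C7-C1 measuring 1.44 Å at the product end of the path and S9-C4 measuring 1.73 Å.

How far have the bonds come at the saddle point? By bond order is meant the Wiberg bond order in the IAO basis, by charge the IAO charge, at B3LYP-D3(BJ)/def2-SVP. The bond order of C7-C1 at the transition state, 0.24, and that of S9-C4, 0.20, are about the same. The multiple bonds of the two partners show a C7-N5 bond order of 2.16 at the transition state and a C1-C4 bond order of 2.62. Between the partners, partner A has given up 0.06 e of charge at the transition state, and partner B has taken up 0.06 e of charge at the transition state. Bond by bond, C7-C1 has made 20% of its change in bond order at the transition state, and S9-C4 has made 17% of its change in bond order. On average the two forming bonds stand at 18% of their change in bond order. The blind forecast that the transition state would be early holds: the saddle point is early.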